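`C[C:6](=[CH2:1])[N-:7][N+:3]#[C:2]c1ccccc1Cl>>C[C:6]1=[N:7][N:3]=[C:2](c2ccccc2Cl)[CH2:1]1`

`C[C:6](=[CH2:1])[N-:7][N+:3]#[C:2]c1cccc(F)c1>>C[C:6]1=[N:7][N:3]=[C:2](c2cccc(F)c2)[CH2:1]1`

Read from left to right, both reactions drawn here are of one class: each is a 1,5-electrocyclisation of an N-vinyl nitrile imine.

Both reactions share one reacting chain. C1 is a methylene end, joined by a double bond to C6, and C6 also bears a methyl group and is bonded to N7. N7 carries a formal negative charge and is bonded to N3, which carries a formal positive charge and is triply bonded to C2. Each reactant is a nitrile imine with C2 as its carbon end and the two-carbon unit of C6 and C1 on N7. The one new bond is C2-C1, and it closes a five-membered ring of C1, C2, N3, N7 and C6. No bond breaks as drawn. C6-C1 drops to a single bond, N7-C6 rises to a double bond, and C2-N3 is drawn as a double bond in the product.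

The group that is changed stands directly on C2, an atom that gains a bond. In the 2-chlorophenyl member, chlorine sits on the ring carbon next to the one bonded to C2. In the 3-fluorophenyl member, fluorine sits one ring carbon beyond that position. Each product is a neutral ring with its methylene C1 between C2 and C6, the methyl group on C6 and the halogenated benzene ring on C2.

Electronic energy and the level B3LYP-D3(BJ)/def2-SVP apply to every barrier here; two barriers that lie 1.0 kcal/mol or less apart count as too close to call; the energies in both media rest on the geometries optimised in the gas phase; both members' barriers are counted from the reactant at its lowest located minimum.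

In the gas phase, the 2-chlorophenyl member has a barrier of 19.2 kcal/mol and the 3-fluorophenyl member one of 17.2 kcal/mol; the 3-fluorophenyl member's is the lower by 2.0 kcal/mol.

In a conductor-like polarizable continuum model of toluene the barrier is 18.4 kcal/mol for the 2-chlorophenyl member and 16.8 kcal/mol for the 3-fluorophenyl member, a gap of 1.6 kcal/mol with the 3-fluorophenyl member as the lower.

From the gas phase to the conductor-like model of toluene the 2-chlorophenyl member's barrier moves by -0.8 kcal/mol and the 3-fluorophenyl member's by -0.4 kcal/mol; the gap between the two, counted as the 3-fluorophenyl member's barrier less the 2-chlorophenyl member's, changes from -2.0 kcal/mol to -1.6 kcal/mol, by 0.4 kcal/mol.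

Over 86 counted pairs, made of 59 reactions of this class, the sizes of the moves have these medians: 0.3 kcal/mol for a barrier, 0.2 kcal/mol for a gap; for eight of ten gaps the move is 0.4 kcal/mol or less; of the 41 pairs whose gap is called in the gas phase, the order in the conductor-like model of toluene is the same in 32, the reverse in none and too close to call in 9; this pair is one of those counted.

Where a further pair of the class comes in, take the gap in the gas phase as the estimate of the gap in the conductor-like model of toluene, usually to within 0.4 kcal/mol; a single barrier moves further, though by less than twice as much: 0.3 kcal/mol in the median against 0.2 kcal/mol; these numbers leave aside how near the continuum model comes to the truth.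

The gap of this pair moves by 0.4 kcal/mol, which lies within the 0.4 kcal/mol that covers eight cases of ten; the order of the two holds, with the 3-fluorophenyl member the lower in the gas phase as in the conductor-like model of toluene.

How often such an estimate holds was counted on some computed cases of the class; for further cases it may hold less often.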